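The bonds to be made and broken in `O=[C:8]1[CH2:2][C@@:9](c2ccoc2)(C(F)(F)F)[O:1]1>>O=[C:8]=[CH2:2].FC(F)(F)[C:9](c1ccoc1)=[O:1]` are four. C2-C9 and O1-C8 break. C2-C8 rises to a double bond, and C9-O1 rises to a double bond. No pair of atoms that starts unbonded ends up bonded.

What is the starting structure? `O=[C:8]1[CH2:2][C@@:9](c2ccoc2)(C(F)(F)F)[O:1]1` is a four-membered lactone. Its ring runs from O1 to C8, from C8 to C2, from C2 to C9 and from C9 back to O1. C8 is the carbonyl carbon, C2 is a methylene, and C9 is a fully substituted carbon that carries a furan ring and a trifluoromethyl group.

How do the four changes sit in that ring? All four ring bonds are involved. C2-C9 and O1-C8 share no atom, so the ring falls into two fragments. C2-C8 and C9-O1 are the two ring bonds that survive, and each one rises to a double bond.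

What comes out? One fragment holds C2 and C8, with the carbonyl oxygen still on C8: this is ketene, `[CH2:2]=[C:8]=O`. The other fragment holds C9 and O1: this is the ketone `[O:1]=[C:9](c1ccoc1)C(F)(F)F`. The ring oxygen of the reactant thus ends as the ketone oxygen. The furan ring and the trifluoromethyl group pass into the ketone with their bonds as drawn. C2 keeps its two hydrogens, and no hydrogen moves. C9 is a stereocentre in the reactant, and no stereocentre remains in either product. The two products hold every atom of the reactant, with nothing added and nothing lost.

How high is the saddle point that connects these structures?

No structure was relaxed in a solvent: each number there rests on single points at the gas-phase geometries and is set against the gas phase; energies are electronic, at B3LYP-D3(BJ)/def2-SVP, the barrier counted from the minimum at the reactant end of the path; 0.5 kcal/mol or less counts as about the same.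

For this split of the lactone ring, the calculation gives a barrier of 50.8 kcal/mol in the gas phase.

The saddle point in question lies on the path from `O=C1C[C@@](c2ccoc2)(C(F)(F)F)O1` to `C=C=O` and `O=C(c1ccoc1)C(F)(F)F`.

The conductor-like model raises the barrier by 1.7 kcal/mol in acetonitrile and raises it by 0.9 kcal/mol in toluene.

SMD raises the barrier by 2.3 kcal/mol in acetonitrile and raises it by 1.2 kcal/mol in toluene.

For acetonitrile SMD leaves the barrier 0.6 kcal/mol above the conductor-like model's, the larger of the two gaps between the models.

Charges are IAO charges.

The labelled atoms are O1, C2, C8 and C9 of the ring as drawn, the atoms at which C2-C9 and O1-C8 break and at which C2-C8 and C9-O1 rise to double bonds.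

At the transition state the labelled atoms bear 0.17 e more charge, signs aside, than at the reactant end of the path.

Take 100 steps computed alike whose labelled atoms bear over 0.10 e more charge, signs aside, at the transition state: acetonitrile in the conductor-like model lowers the barrier in 71 of them, leaves it about the same in 20 and raises it in 9; this step is among the 9 with the higher barrier; in SMD acetonitrile raises this step's barrier. B3LYP-D3(BJ)/def2-SVP puts this step's gas-phase barrier too low: on the same geometries ωB97M-V/def2-TZVP gives 58.0 kcal/mol.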